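`CC[S:5]CC1CC1.C[C:4](=[O:3])[O:1][OH:8]`

S5-O8 and H8-O3 have to be made, O8-H8 and O8-O1 have to be broken, and the drawing says where: `CC[S:5]CC1CC1.C[C:4](=[O:3])[O:1][OH:8]>>CC[S@@:5](CC1CC1)=[O:8].C[C:4]([OH:3])=[O:1]`. The step drawn here, read from left to right, is an oxidation of a sulfide or thiophene at sulfur by a peracid. The barrier is computed for the neutral sulfide and the neutral peracid in the gas phase, so it gives no rate, and this step alone does not show how a sulfide compares with its sulfoxide.

Now the atoms, one at a time, checked against that drawing. The sulfide carries an ethyl group and a cyclopropylmethyl group, and that ring has three atoms. S5 stands between two carbons and has no oxygen on it. In the peracid, O8 is joined to O1 on one side and to H8 on the other, O1 stands on C4, and C4 bears a methyl group and a double bond to O3. On the right of the arrow, O8 sits on S5 alone, with a double bond drawn between them, and the former H8 sits on O3. C4-O3 drops to a single bond, and O1-C4 rises to a double bond. O8 therefore has to part from two neighbours and take up a new one, while H8 has to cross from O8 to O3.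

All of that is read off a drawing, and a drawing carries neither heights nor distances. Those belong to the calculation, and its terms need fixing ahead of any number. Energies are given in electronic energy at B3LYP-D3(BJ)/def2-SVP in the gas phase and a barrier is counted from the complex of the two partners, unless something else is named. By bond order is meant the Wiberg bond order in the IAO basis, by charge the IAO charge.

Where does the transition state lie? The transition state comes at 39% of the stretch of the path in which the bonds change. How high does it stand? The calculation gives a barrier of 14.0 kcal/mol in electronic energy above the complex of the two partners at B3LYP-D3(BJ)/def2-SVP in the gas phase. Beside it stands a barrier of 20.5 kcal/mol in electronic energy above the complex of the two partners at ωB97M-V/def2-TZVP//B3LYP-D3(BJ)/def2-SVP in the gas phase. And how far have the bond changes come there, by the measure of the bonds themselves? Judged by how far the bond changes have come at the transition state, 26% on average (under 40% early, over 60% late), the transition state is early; the per cent of the stretch says where it lies on the way, which is another measure.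

Take O8, with three bonds changing on it: how strongly is it tied to S5, to O1 and to H8 at a point on the way? 52% into the stretch of the path in which the bonds change, the electronic energy at B3LYP-D3(BJ)/def2-SVP in the gas phase stands at 13.1 kcal/mol above the complex of the two partners; S5-O8 is 2.05 Å long (bond order 0.56), H8-O3 is 1.65 Å long (0.16), O8-H8 is 1.02 Å long (0.70), O8-O1 is 1.94 Å long (0.39).

Do the bonds on O8 change together or one after the other? Along the path O8-O1 changes before O8-H8, and along the path S5-O8 changes before O8-H8. What of H8, caught between O8 and O3: do its two bonds change one after the other as well? Along the path H8-O3 and O8-H8 change together. And S5-O8 against H8-O3? Along the path S5-O8 changes before H8-O3. The path runs in one stage.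

Has H8 truly reached O3, and has O8 truly come free of O1? 99% into the stretch of the path in which the bonds change, the electronic energy at B3LYP-D3(BJ)/def2-SVP in the gas phase stands at 16.3 kcal/mol below the complex of the two partners; S5-O8 is 1.64 Å long (bond order 1.06), H8-O3 is 1.09 Å long (0.62), O8-H8 is 1.49 Å long (0.23), O8-O1 is 2.32 Å long (0.03). The path goes on beyond the point at 99% of that stretch: the energy there is still 26.4 kcal/mol above the minimum at the product end of the path. The calculation finds a reaction energy that comes to -42.7 kcal/mol in electronic energy between the minima at the two ends of the path at B3LYP-D3(BJ)/def2-SVP in the gas phase. A basis as small as def2-SVP describes oxidised sulfur poorly. B3LYP-D3(BJ)/def2-SVP puts this step's reaction energy too high: on the same geometries ωB97M-V/def2-TZVP gives -53.0 kcal/mol.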